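Which groups sit on or next to the reacting atoms in `O=c1o[cH:5][cH:6][cH:3][c:8]1C(F)(F)F.C[C:1]#[C:7]Br>>C[C:1]1=[C:7](Br)[C@@H:5]2OC(=O)[C@@:8]1(C(F)(F)F)[CH:3]=[CH:6]2`? The step drawn here, read from left to right, is a Diels-Alder reaction of a 2-pyrone with an alkyne.

What does the pyrone `O=c1o[cH:5][cH:6][cH:3][c:8]1C(F)(F)F` carry? Its ring has six atoms: the ring oxygen, the carbonyl carbon, and the four carbons C5, C6, C3 and C8. C8 bears the trifluoromethyl group and is bonded to the carbonyl carbon. C5 bears a hydrogen and is bonded to the ring oxygen. C3 and C6 each bear one hydrogen and link C8 to C5 through the chain C8, C3, C6, C5.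

What does the alkyne `C[C:1]#[C:7]Br` carry? C1 bears a methyl group, C7 bears a bromine atom, and C1-C7 is the triple bond.

Which bonds join the two molecules? Two bonds form: C8-C1 and C5-C7. The carbon with the methyl group is joined to the carbon with the trifluoromethyl group. The carbon with the bromine atom is joined to the carbon next to the ring oxygen.

What becomes of the bonds already present? In the pyrone, C8-C3 and C6-C5 drop to single bonds, and C3-C6 rises to a double bond. C1-C7, a triple bond in the alkyne, is a double bond in the product.

What is new in the product `C[C:1]1=[C:7](Br)[C@H:5]2[CH:6]=[CH:3][C@:8]1(C(F)(F)F)C(=O)O2`? A ring of six carbons closes through C8, C1, C7, C5, C6 and C3, and the ester group now spans C5 and C8 as a two-atom bridge. C8 now bears four carbon neighbours: the trifluoromethyl group, the carbonyl carbon, C3 and C1. C5 now bears its hydrogen, the ring oxygen, C6 and C7.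

Barriers from the separated molecules, in electronic energy, in the gas phase, on geometries optimised at B3LYP-D3(BJ)/def2-SVP.

18.3 kcal/mol at B3LYP-D3(BJ)/def2-SVP, 22.1 kcal/mol at B3LYP-D3(BJ)/def2-TZVP: this step's barrier moves by +3.8 kcal/mol between the two. That move has a median of +3.7 kcal/mol in its class (163 steps computed alike) and runs from +2.9 kcal/mol to +4.6 kcal/mol in eight of ten: this step lies inside that span. For a next step of this class computed alike: add the class's median to the barrier at B3LYP-D3(BJ)/def2-SVP and allow for 0.9 kcal/mol: in eight of ten or more of these steps the sum lay that near the barrier at B3LYP-D3(BJ)/def2-TZVP. For this step too the sum came within the allowance: 22.0 kcal/mol, 0.1 kcal/mol from its barrier at B3LYP-D3(BJ)/def2-TZVP; taken as it is, the barrier at B3LYP-D3(BJ)/def2-SVP misses that at B3LYP-D3(BJ)/def2-TZVP by 3.8 kcal/mol; this step is itself among the 163 steps counted.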